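The ring in which the bonds change has five atoms, and the hydrogen member shows them with their labels: `[CH:5]#[N+:9][O-:8].FC(F)(F)[N:4]=[CH2:2]>>FC(F)(F)[N:4]1[CH:5]=[N:9][O:8][CH2:2]1`. Three of the five, C5, N9 and O8, come from one molecule, `[CH:5]#[N+:9][O-:8]`. The other two, N4 and C2, come from `FC(F)(F)[N:4]=[CH2:2]`. Two bonds form, C5-N4 and O8-C2, and they close the ring. No bond breaks as drawn. C5-N9 drops from a triple to a double bond, and N4-C2 drops to a single bond. The formal charges on N9 and O8 are gone in the drawn product, `FC(F)(F)[N:4]1[CH:5]=[N:9][O:8][CH2:2]1`, where the ring runs from N4 through C5, N9, O8 and C2 back to N4.

What differs from one member to the next? One group does, the group on C5. The partner with the trifluoromethyl group on N4 and the methylene end C2 stays the same in all four. The hydrogen member carries a hydrogen atom on C5. The others start from `[O-:8][N+:9]#[C:5]Cl` for chloro, `C[C:5]#[N+:9][O-:8]` for methyl and `[O-:8][N+:9]#[C:5]Br` for bromo. That group stands directly on a reacting atom: C5 is the atom that takes up the new bond to N4. The group itself lies outside the ring, and no bond to it changes. In the products it stays on C5, which then stands between N4 and N9, as drawn in `FC(F)(F)N1CON=C1Cl`, `CC1=NOCN1C(F)(F)F` and `FC(F)(F)N1CON=C1Br`.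

How do the members group as drawn? They fall into three kinds. In the chloro and the bromo member a halogen atom is attached to C5, in the methyl member a carbon atom, and in the hydrogen member a hydrogen atom. The size of the ring, the atoms that take up each new bond and the place of the group are shared by all four.

How high is the climb to the transition state in each? Barriers are counted from the separated molecules; unless something else is named they are given in electronic energy, in the gas phase, at ωB97M-V/def2-TZVP//B3LYP-D3(BJ)/def2-SVP. In the calculation, the barrier in electronic energy above the separated molecules at ωB97M-V/def2-TZVP//B3LYP-D3(BJ)/def2-SVP in the gas phase for the hydrogen member, 11.9 kcal/mol, is higher than that for the chloro member, 7.0 kcal/mol. As computed, the barrier in electronic energy above the separated molecules at ωB97M-V/def2-TZVP//B3LYP-D3(BJ)/def2-SVP in the gas phase for the methyl member, 7.8 kcal/mol, and that for the bromo member, 8.5 kcal/mol, are about the same. The calculation finds a range of 4.9 kcal/mol between the lowest and the highest value of the barrier in electronic energy above the separated molecules at ωB97M-V/def2-TZVP//B3LYP-D3(BJ)/def2-SVP in the gas phase in the series.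

Which quantity moves from member to member along with these barriers? The questions can be taken one at a time, and the first concerns the two sides of each reaction. All four products hold the same ring with the same two new bonds, and they differ in the group on C5. How far apart do the two sides lie? As the calculation has it, in rising order of the reaction energy in electronic energy between the separate, relaxed molecules of the two sides at ωB97M-V/def2-TZVP//B3LYP-D3(BJ)/def2-SVP in the gas phase: the chloro member, -51.2 kcal/mol; the bromo member, -48.0 kcal/mol; the methyl member, -45.3 kcal/mol; the hydrogen member, -44.0 kcal/mol.

Does the reaction energy go along with the barrier here?

Among the four members, in every pair that differs in both, the lower barrier in electronic energy above the separated molecules at ωB97M-V/def2-TZVP//B3LYP-D3(BJ)/def2-SVP in the gas phase goes with the lower reaction energy between the separate, relaxed molecules of the two sides.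

The four transition states come next. For them, charges are IAO charges and bond orders are Wiberg bond orders in the IAO basis, at B3LYP-D3(BJ)/def2-SVP. Where on the path does each one stand? The transition state is early in all four members.

How far has each new bond come at that point? Each member can be read in turn, beginning with the one that has hydrogen on C5. For the hydrogen member, C5-N4 has made 29% of its change in bond order at the transition state of the hydrogen member, and O8-C2 has made 27% of its change in bond order. C5-N4 and O8-C2 are about equally far along at the transition state of the hydrogen member. With the methyl group on C5, C5-N4 has made 27% of its change in bond order at the transition state of the methyl member, and O8-C2 has made 32% of its change in bond order. O8-C2 and C5-N4 are about equally far along at the transition state of the methyl member. The two members with a halogen atom remain. For chloro, C5-N4 has made 25% of its change in bond order at the transition state of the chloro member, and O8-C2 has made 26% of its change in bond order. For bromo, C5-N4 has made 26% of its change in bond order at the transition state of the bromo member, and O8-C2 has made 27% of its change in bond order. O8-C2 and C5-N4 are about equally far along at the transition state of the chloro member, and O8-C2 and C5-N4 are about equally far along at the transition state of the bromo member.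

What distance is left between the two atoms of the new carbon-oxygen bond? This bond lies across the ring from the group that varies. The optimised structures have O8-C2 at 2.21 Å at the transition state of the hydrogen member and O8-C2 at 2.20 Å at the transition state of the chloro member. Beside these stand O8-C2 at 2.09 Å at the transition state of the methyl member and O8-C2 at 2.17 Å at the transition state of the bromo member.

Charges remain as the last quantity. N4 is the atom of the partner that reaches C5, and it carries the trifluoromethyl group in every member. What charge does it hold at the saddle point? Computed across the members, in rising order of the charge on N4 at the transition state: the methyl member, -0.34 e; the bromo member, -0.31 e, and the chloro member, -0.31 e, and the hydrogen member, -0.30 e, about the same.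

And C5, the atom that bears the varied group and takes up the bond from N4? At this atom, in rising order of the charge on C5 at the transition state: the bromo member, -0.07 e, and the hydrogen member, -0.06 e, about the same; the chloro member, 0.00 e; the methyl member, 0.13 e.

Does the charge on C5 at the transition state go along with the barrier?

Among the four members, in every pair that differs in both, the lower barrier in electronic energy above the separated molecules at ωB97M-V/def2-TZVP//B3LYP-D3(BJ)/def2-SVP in the gas phase goes with the more positive charge on C5 at the transition state; in one further pair the barrier differs though that charge does not.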